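Which bonds have to be made and broken in `C[CH2:7][N:6]=O.N/[N:2]=[CH:8]/N>>C[CH2:7][N:2](N)[CH:8](N)[N:6]=O`? N6-C8 forms, C7-N2 forms, C7-N6 breaks, and C8-N2 drops to a single bond. The steps of its class are taken from two public data sets and computed anew: those in which the same pattern of bonds between the same elements forms, breaks and changes in order.

Now read the two molecules, and start on the left. What is it? It is nitrosoethane, drawn with no formal charge on any atom. C7 is its methylene carbon: it carries a methyl group and two hydrogens, and it is bonded to N6. N6 has two neighbours, C7 and the oxygen, and it is double-bonded to that oxygen. And the other molecule? It is a chain of four heavy atoms, also drawn neutral. At one end an amino group is bonded to N2, N2 is double-bonded to C8, and C8 carries one hydrogen and a second amino group, which ends the chain. So you have four reacting atoms, two in each molecule: C7 and N6 on one side, N2 and C8 on the other. How do they stand to each other at the saddle point? There C7, N6, C8 and N2 form a ring of four atoms. Which bonds stay as drawn? Both amino groups, the nitrogen-oxygen double bond and every bond to hydrogen stay as they are. What is new in the product? N2 now bears the ethyl group beside its amino group and C8, and C8 bears the nitroso group beside its amino group, its hydrogen and N2.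

Electronic energies in the gas phase, barriers from the separated molecules; both levels on geometries from B3LYP-D3(BJ)/def2-SVP. From M06-2X/def2-TZVP to ωB97M-V/def2-TZVP this step's barrier goes from 56.0 kcal/mol to 55.8 kcal/mol: by -0.2 kcal/mol. Of its class 106 steps are computed alike: for them that move has a median of -0.8 kcal/mol, and eight of ten lie between -1.7 kcal/mol and 0.0 kcal/mol: this step lies inside that span. The barrier at M06-2X/def2-TZVP with the class's median added came within 0.9 kcal/mol of the barrier at ωB97M-V/def2-TZVP in eight of ten or more of these steps: allow for as much on a next step of the class. For this step too the sum came within the allowance: 55.2 kcal/mol, 0.6 kcal/mol from its barrier at ωB97M-V/def2-TZVP; taken as it is, the barrier at M06-2X/def2-TZVP misses that at ωB97M-V/def2-TZVP by 0.2 kcal/mol; this step is itself among the 106 steps counted.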